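`C/[N:9]=[C:1](/N)N[C:4](=O)[NH2:7]`

Let us start with the bonds. Two new bonds have to appear: C4-C1 forms, and N7-N9 forms. One bond has to go: C4-N7 breaks. And C1-N9, drawn double in the reactant, drops to a single bond in the product.

We write the reactant on the board as `C/[N:9]=[C:1](/N)N[C:4](=O)[NH2:7]`. N9 carries a methyl group and is doubly bonded to C1. C1 also bears an amino group and a ring-to-be nitrogen, and that nitrogen links C1 to the carbonyl carbon C4. N7 is the amino group on C4. The product is `C[N:9]([C:1]1(N)N[C:4]1=O)[NH2:7]`. Here N7 has left the carbonyl carbon and sits on N9, while C1 and C4 are joined directly, so together with the nitrogen between them they close a ring of three atoms. The whole change reads `C/[N:9]=[C:1](/N)N[C:4](=O)[NH2:7]>>C[N:9]([C:1]1(N)N[C:4]1=O)[NH2:7]`.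

At the saddle point the reacting atoms C1, C4, N7 and N9 form a ring of four atoms. The geometries of the saddle point and of the minima on both sides of it come from B3LYP-D3(BJ)/def2-SVP in the gas phase; each other level is a single point on those geometries.

What remains open for us? How high is the climb to this saddle point? And how much does that number move when we keep the geometries and change the functional and basis set?

Before any energy goes on the board we fix our convention: unless something else is named, an energy here is an electronic energy at B3LYP-D3(BJ)/def2-SVP in the gas phase, and a barrier is counted from the minimum at the reactant end of the path.

Now the barriers, all three side by side. The calculation gives the following for our amino shift: on the geometries optimised at B3LYP-D3(BJ)/def2-SVP, the saddle point's and those of the minima on both sides, the barrier in electronic energy above the minimum at the reactant end of the path in the gas phase comes to 128.7 kcal/mol at M06-2X/def2-TZVP, 126.8 kcal/mol at ωB97M-V/def2-TZVP and 126.7 kcal/mol at B3LYP-D3(BJ)/def2-SVP.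

Next we ask where the two ends of the path lie relative to one another. At the geometry's own level the calculation gives a reaction energy of 78.6 kcal/mol in electronic energy between the minima at the two ends of the path at B3LYP-D3(BJ)/def2-SVP in the gas phase. For the next functional we find a reaction energy of 76.2 kcal/mol in electronic energy between the minima at the two ends of the path at M06-2X/def2-TZVP//B3LYP-D3(BJ)/def2-SVP in the gas phase. For the remaining one we find a reaction energy of 75.7 kcal/mol in electronic energy between the minima at the two ends of the path at ωB97M-V/def2-TZVP//B3LYP-D3(BJ)/def2-SVP in the gas phase.

Then the shifts against the geometry's own level, in the same order of functionals. For this saddle point, going from B3LYP-D3(BJ)/def2-SVP to M06-2X/def2-TZVP//B3LYP-D3(BJ)/def2-SVP, in electronic energy in the gas phase, raises the barrier, counted from the minimum at the reactant end of the path, by 2.1 kcal/mol. Likewise, going from B3LYP-D3(BJ)/def2-SVP to ωB97M-V/def2-TZVP//B3LYP-D3(BJ)/def2-SVP, in electronic energy in the gas phase, moves the barrier, counted from the minimum at the reactant end of the path, by 0.1 kcal/mol, which counts as about the same.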